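How much energy does the one new ring bond in this step cost? The reaction as drawn is `COc1ccc(C(F)(F)F)[c:7]c1N(C[CH:5]=[CH2:9])C(=O)Nc1ccc(Oc2ccnc(C(=O)N(C)C)c2)cc1>>COc1ccc(C(F)(F)F)[c:7]2c1N(C(=O)Nc1ccc(Oc3ccnc(C(=O)N(C)C)c3)cc1)C[C@H:5]2[CH2:9]`. As drawn, the step is a closure of a five-membered ring by an aryl radical on an allyl group. Begin with the drawing. C7 is the aromatic carbon with the unpaired electron. It stands between the ring carbon that bears the trifluoromethyl group and the ring carbon that bears the nitrogen. That nitrogen carries the allyl group, whose inner alkene carbon is C5 and whose terminal carbon is C9. It also carries a carbonyl group joined to an aryl ether tail with a dimethylamide group at its far end. One bond forms, C5-C7, and none breaks as drawn. C9-C5 falls to a single bond, and in the product C9 is a methylene carbon outside the new ring, carrying the unpaired electron.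

Two questions are open from the structures alone. How close are C5 and C7 in the transition state? And how much of the double bond between C9 and C5 has gone there? The calculation shows a C5-C7 separation of 2.41 Å at the saddle, beside C9-C5 of length 1.34 Å at the saddle point. For scale, the alkene bond appears as C9-C5 at 1.32 Å in the path's first minimum and as C9-C5 at 1.49 Å in the path's last minimum. The ring bond comes out as C5-C7 at 1.53 Å in the path's last minimum.

Now for the energy: gas-phase electronic energy is meant, counted from the reactant-side minimum. OrbMol v2 (a neural network potential) produced both geometries and energies. Closing the ring needs a barrier of 5.8 kcal/mol. And where does the step come out? The calculation places it at a reaction energy of -31.5 kcal/mol from start to end of the path. The path was followed from one initial conformer. The potential approximates ωB97M-V with def2-TZVPD.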